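A: Here is my reaction: `C/[N:3]=[N+:5](\C)[N-:4]c1cccc(Cl)c1.FC(F)(F)[C:8]#[CH:7]>>C[N:3]1[N:5](C)[N:4](c2cccc(Cl)c2)[CH:7]=[C:8]1C(F)(F)F`. How high is its barrier, and how far does that height differ from one setting to another?

B: Start with the ring of atoms in which the bonds change: at the transition state, N3, N5, N4, C7 and C8 make up a ring of five atoms. Three of these atoms come from `C/[N:3]=[N+:5](\C)[N-:4]c1cccc(Cl)c1`, which holds a chain of three nitrogens. N3 carries a methyl group and is drawn with a double bond to N5. N5, the central atom, carries the second methyl group and the formal positive charge. N4 carries the formal negative charge and the chlorophenyl ring, whose chlorine stands meta to the nitrogen. So the two ends of the chain are N3 and N4. The other two atoms come from `[CH:7]#[C:8]C(F)(F)F`. C7 bears the hydrogen, C8 bears the trifluoromethyl group, and a triple bond joins them.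

Now read the product, `C[N:3]1[C:8](C(F)(F)F)=[CH:7][N:4](c2cccc(Cl)c2)[N:5]1C`, against those structures. N3 is bonded to C8, and N4 is bonded to C7, so each end of the nitrogen chain has met one carbon of the triple bond. The methyl-bearing end meets the carbon with the trifluoromethyl group, and the aryl-bearing end meets the carbon with the hydrogen. Both N3-C8 and N4-C7 form in the same step. Count the bonds at each nitrogen in the product: all three are drawn neutral, each with three single bonds, and the formal charges of the chain are gone. C7 now has N4, its hydrogen and a double bond to C8. C8 has N3, the trifluoromethyl group and that same double bond. The methyl groups, the chlorophenyl ring and the trifluoromethyl group stay attached where they were, and none of their own bonds stands among those that change.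

That gives us the step, and the next question is its height.

Each number in a solvent rests on single points at the gas-phase geometries, in electronic energy at B3LYP-D3(BJ)/def2-SVP, and is set against the gas phase; the barrier is counted from the complex of the two partners; up to 0.5 kcal/mol counts as about the same. For this step, the calculation finds a barrier of 15.9 kcal/mol in the gas phase. For acetonitrile, the conductor-like model raises the barrier by 0.2 kcal/mol; SMD raises it by 0.1 kcal/mol: both count as about the same as in the gas phase. For toluene, the conductor-like model raises the barrier by 0.1 kcal/mol; SMD lowers it by 0.3 kcal/mol: both count as about the same as in the gas phase. In the conductor-like model the barrier comes out about the same in acetonitrile and in toluene: 0.1 kcal/mol apart. Charges are IAO charges. The labelled atoms are N3, N5 and N4 of the nitrogen chain and C7 and C8 of the triple bond, and at them N3-C8 and N4-C7 form, N3-N5 drops to a single bond and C8-C7 drops to a double bond. Signs aside, the labelled atoms bear 0.20 e less charge at the transition state than at the reactant end of the path. Take 100 steps computed alike whose labelled atoms bear over 0.10 e less charge, signs aside, at the transition state: acetonitrile in the conductor-like model lowers the barrier in 31 of them, leaves it about the same in 36 and raises it in 33; this step is among the 36 with about the same barrier; in SMD acetonitrile leaves this step's barrier about the same.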